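What does one group on a triple bond do to the barrier of a ring closure? Take the reaction as drawn, beginning with the pentafluorophenyl member: `[CH2:2]=[NH+:9][CH2-:5].C[C:7]#[C:8]c1c(F)c(F)c(F)c(F)c1F>>C[C:7]1=[C:8](c2c(F)c(F)c(F)c(F)c2F)[CH2:5][NH:9][CH2:2]1`. Now put the cyanomethyl member beside it: `[CH2:2]=[NH+:9][CH2-:5].C[C:7]#[C:8]CC#N>>C[C:7]1=[C:8](CC#N)[CH2:5][NH:9][CH2:2]1`. What has changed? Only the group on C8. And where does that group sit relative to the reacting atoms? Directly on one of them, on an atom that gains a bond. Two bonds form, C5-C8 and C2-C7, and you can count five atoms in the new ring: C2, N9, C5, C8 and C7.

Three things are open for you now. Does the barrier change at all? Do the two new bonds respond to the swap at C8? And do they stay even with each other?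

Start with the barrier. What follows is electronic energy at ωB97M-V/def2-TZVP on geometries from B3LYP-D3(BJ)/def2-SVP in the gas phase, with each barrier counted from the complex of the two partners, wherever nothing else is named. In the calculation, from the pentafluorophenyl member to the cyanomethyl member the barrier in electronic energy above the complex of the two partners at ωB97M-V/def2-TZVP//B3LYP-D3(BJ)/def2-SVP in the gas phase goes up by 3.3 kcal/mol, from 4.3 kcal/mol to 7.6 kcal/mol.

Now turn to the transition states, and judge for yourself what you find there. By bond order is meant the Wiberg bond order in the IAO basis, by charge the IAO charge, at B3LYP-D3(BJ)/def2-SVP. Where on the path do they stand? Here, the transition state is early in both members.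

C8 carries the changed group. The bond to ask about is C5-C8, and then C2-C7. How far has each one come, and what charge do you find at the atoms involved? Setting the pair side by side, the two members are about the same in the mean share of their change in bond order that the two forming bonds have made, the charge on C2 and the charge on C8, all at the transition state.

Now look inside one member. C5-C8 and C2-C7 are about equally far along at the transition state of the cyanomethyl member. How evenly do the bonds change across the pair? In the calculation, the synchronicity at the transition state of the cyanomethyl member, 1.00, is larger than that at the transition state of the pentafluorophenyl member, 0.79.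

What about C7, the carbon at the other end of the triple bond, the one carrying the methyl group? The charge on C7 at the transition state of the pentafluorophenyl member, -0.02 e, is more positive than that at the transition state of the cyanomethyl member, -0.06 e.

And where does the step end? You can read that from the drawings, in a five-membered ring with one remaining double bond between C7 and C8: `CC1=C(c2c(F)c(F)c(F)c(F)c2F)CNC1` and `CC1=C(CC#N)CNC1`. For the energy of the whole step, the reaction energy in electronic energy between the minima at the two ends of the path at ωB97M-V/def2-TZVP//B3LYP-D3(BJ)/def2-SVP in the gas phase for the pentafluorophenyl member, -83.1 kcal/mol, is lower than that for the cyanomethyl member, -81.7 kcal/mol.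

Two further barriers remain, and you can set them beside the ones you already have. The calculation comes to a 3.1 kcal/mol barrier in electronic energy above the complex of the two partners at B3LYP-D3(BJ)/def2-SVP in the gas phase for the pentafluorophenyl member, and to a 7.2 kcal/mol barrier in electronic energy above the complex of the two partners at B3LYP-D3(BJ)/def2-SVP in the gas phase for the cyanomethyl member.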